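Two bonds carry the change in `CO[C:8]([O:9][C@@H:4](c1ccccn1)[CH:2]=[CH2:5])=[CH2:1]>>CO[C:8](=[O:9])[CH2:1][CH2:5]/[CH:2]=[CH:4]/c1ccccn1`: C1-C5 forms and O9-C4 breaks. Look at what each atom holds on the left. C8 carries a methoxy group, O9 and the methylene end C1, with a double bond between C8 and C1. O9 is joined to C4, and C4 carries a pyridine ring, one hydrogen and a vinyl group made of C2 and the terminal carbon C5. Now the right-hand side. C8-O9 rises to a double bond, so C8 ends up as the carbonyl carbon of a methyl ester, and C1-C8 drops to a single bond. C2-C5 drops to a single bond and C4-C2 rises to a double bond, so the alkene in the product stands directly on the pyridine ring. The step drawn here, read from left to right, is a Claisen-type [3,3]-sigmatropic rearrangement of an allyl vinyl or allyl aryl ether, sulfide or amine.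

For a chemist planning around this step, the number of interest is the barrier, and here it comes from several levels. The reactant, the product and the saddle point between them were optimised at B3LYP-D3(BJ)/def2-SVP. At that saddle point the reacting atoms C1, C8, O9, C4, C2 and C5 form a ring of six atoms, in a boat shape. Every other level here is a single point on those same structures. How high is the barrier at the geometry's own level? What does each other level give for this saddle point and for the reaction energy? By how much does each barrier differ from the one at the geometry's own level?

The level is B3LYP-D3(BJ)/def2-SVP in the gas phase, the energies are given in electronic energy and a barrier is counted from the reactant at its lowest located minimum, unless something else is named. The reactant has to pass a 17.4 kcal/mol barrier above the reactant at its lowest located minimum, in electronic energy at B3LYP-D3(BJ)/def2-SVP in the gas phase. The overall change comes with a reaction energy that comes to -39.7 kcal/mol between the reactant and the product, each at its lowest located minimum, in electronic energy at B3LYP-D3(BJ)/def2-SVP in the gas phase.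

Now the other levels, taken by name. The first single point on these structures lands on a 17.4 kcal/mol barrier above the reactant at its lowest located minimum, in electronic energy at B3LYP/6-31G(d)//B3LYP-D3(BJ)/def2-SVP in the gas phase. For the overall change it shows a reaction energy that comes to -43.2 kcal/mol between the reactant and the product, each at its lowest located minimum, in electronic energy at B3LYP/6-31G(d)//B3LYP-D3(BJ)/def2-SVP in the gas phase. Set against B3LYP-D3(BJ)/def2-SVP, B3LYP/6-31G(d)//B3LYP-D3(BJ)/def2-SVP moves the barrier, counted from the reactant at its lowest located minimum, by 0.0 kcal/mol: the two values count as about the same; both barriers are in electronic energy in the gas phase.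

The next two levels share a functional and differ in basis set, so they can be read as a pair. The first member gives a 25.2 kcal/mol barrier above the reactant at its lowest located minimum, in electronic energy at M06-2X/6-31G(d)//B3LYP-D3(BJ)/def2-SVP in the gas phase. Beside that stands a reaction energy that comes to -39.0 kcal/mol between the reactant and the product, each at its lowest located minimum, in electronic energy at M06-2X/6-31G(d)//B3LYP-D3(BJ)/def2-SVP in the gas phase. Set against B3LYP-D3(BJ)/def2-SVP, M06-2X/6-31G(d)//B3LYP-D3(BJ)/def2-SVP raises the barrier, counted from the reactant at its lowest located minimum, by 7.8 kcal/mol; both barriers are in electronic energy in the gas phase. The second member gives a 25.1 kcal/mol barrier above the reactant at its lowest located minimum, in electronic energy at M06-2X/6-311+G(d,p)//B3LYP-D3(BJ)/def2-SVP in the gas phase. Beside that stands a reaction energy that comes to -37.8 kcal/mol between the reactant and the product, each at its lowest located minimum, in electronic energy at M06-2X/6-311+G(d,p)//B3LYP-D3(BJ)/def2-SVP in the gas phase. Set against B3LYP-D3(BJ)/def2-SVP, M06-2X/6-311+G(d,p)//B3LYP-D3(BJ)/def2-SVP raises the barrier, counted from the reactant at its lowest located minimum, by 7.7 kcal/mol; both barriers are in electronic energy in the gas phase.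

The closing pair differs in both functional and basis set. On the same structures, the saddle point of the step stands at a 22.8 kcal/mol barrier above the reactant at its lowest located minimum, in electronic energy at ωB97X-D/6-311+G(d,p)//B3LYP-D3(BJ)/def2-SVP in the gas phase. The overall change shows a reaction energy that comes to -41.5 kcal/mol between the reactant and the product, each at its lowest located minimum, in electronic energy at ωB97X-D/6-311+G(d,p)//B3LYP-D3(BJ)/def2-SVP in the gas phase. Set against B3LYP-D3(BJ)/def2-SVP, ωB97X-D/6-311+G(d,p)//B3LYP-D3(BJ)/def2-SVP raises the barrier, counted from the reactant at its lowest located minimum, by 5.4 kcal/mol; both barriers are in electronic energy in the gas phase. The remaining single point has a 24.7 kcal/mol barrier above the reactant at its lowest located minimum, in electronic energy at ωB97M-V/def2-TZVP//B3LYP-D3(BJ)/def2-SVP in the gas phase. With it goes a reaction energy that comes to -38.5 kcal/mol between the reactant and the product, each at its lowest located minimum, in electronic energy at ωB97M-V/def2-TZVP//B3LYP-D3(BJ)/def2-SVP in the gas phase. Set against B3LYP-D3(BJ)/def2-SVP, ωB97M-V/def2-TZVP//B3LYP-D3(BJ)/def2-SVP raises the barrier, counted from the reactant at its lowest located minimum, by 7.3 kcal/mol; both barriers are in electronic energy in the gas phase.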